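Start with the ring of five atoms in which the bonds change, and read it off the reaction as drawn: `C[CH:1]=[N+:8]=[N-:3].CCS(=O)(=O)[C:7]#[N:6]>>CCS(=O)(=O)[C:7]1=[N:6][N:3]=[N:8][C@H:1]1C`. Follow the ring round and you meet C1, N8, N3, N6 and C7. C1 carries the methyl group and N3 is the terminal nitrogen of the diazo unit, while C7 and N6 are the carbon and the nitrogen of the cyano group on the ethylsulfonyl group. Two bonds form, C1-C7 and N3-N6. The step drawn here, read from left to right, is a 1,3-dipolar cycloaddition of a diazo compound to a nitrile.

Now, how high is the barrier of this step? What do we mean by that? Which kind of energy do you quote, and from which starting point do you count? One saddle point carries several correct numbers, and we shall go through them in turn.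

Let us fix the convention: energies are given in electronic energy at ωB97M-V/def2-TZVP//B3LYP-D3(BJ)/def2-SVP in the gas phase, unless something else is named, and a barrier is counted from the separated molecules. For this saddle point the calculation gives a barrier of 2.3 kcal/mol in electronic energy above the separated molecules at ωB97M-V/def2-TZVP//B3LYP-D3(BJ)/def2-SVP in the gas phase.

What comes next, beyond the bare electronic energy? Zero-point energy is the vibrational energy that a molecule keeps even in its lowest vibrational state. With that term included, you have a barrier of 4.0 kcal/mol in electronic energy with zero-point energy above the separated molecules at ωB97M-V/def2-TZVP//B3LYP-D3(BJ)/def2-SVP in the gas phase. Turn to enthalpy and you read a barrier of 3.2 kcal/mol in enthalpy above the separated molecules at ωB97M-V/def2-TZVP//B3LYP-D3(BJ)/def2-SVP in the gas phase. And free energy? Here the saddle point stands at a barrier of 16.9 kcal/mol in free energy (harmonic, 1 atm) above the separated molecules at ωB97M-V/def2-TZVP//B3LYP-D3(BJ)/def2-SVP in the gas phase. Treat the low modes after Grimme and you get a barrier of 17.4 kcal/mol in free energy (low modes after Grimme, 1 atm) above the separated molecules at ωB97M-V/def2-TZVP//B3LYP-D3(BJ)/def2-SVP in the gas phase. What happens when you change the standard state? The harmonic treatment then gives a barrier of 15.0 kcal/mol in free energy (harmonic, 1 M) above the separated molecules at ωB97M-V/def2-TZVP//B3LYP-D3(BJ)/def2-SVP in the gas phase. With the low modes after Grimme, the same change brings a barrier of 15.5 kcal/mol in free energy (low modes after Grimme, 1 M) above the separated molecules at ωB97M-V/def2-TZVP//B3LYP-D3(BJ)/def2-SVP in the gas phase.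

Next question: where do you start counting? Every barrier up to here starts from the separated molecules. The two partners also form a complex, a minimum of its own. Counted from it, the calculation has a barrier of 6.8 kcal/mol in electronic energy above the complex of the two partners at ωB97M-V/def2-TZVP//B3LYP-D3(BJ)/def2-SVP in the gas phase. For free energy, the same complex gives a barrier of 9.4 kcal/mol in free energy (harmonic, 1 atm) above the complex of the two partners at ωB97M-V/def2-TZVP//B3LYP-D3(BJ)/def2-SVP in the gas phase. How far apart do the two zeros lie? Counted from the complex of the two partners the barrier in electronic energy at B3LYP-D3(BJ)/def2-SVP in the gas phase is 8.6 kcal/mol higher than counted from the separated molecules. Keep basis-set superposition in mind: with a double-zeta basis, partners that sit close use each other's basis functions, so the complex and the saddle point both come out a few kcal/mol too low relative to the separated molecules.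

Where does the step lead? To the ring `CCS(=O)(=O)[C:7]1=[N:6][N:3]=[N:8][C@H:1]1C`, with C1-C7 and N3-N6 in place. The step carries a -23.6 kcal/mol reaction energy in electronic energy between the minima at the two ends of the path at ωB97M-V/def2-TZVP//B3LYP-D3(BJ)/def2-SVP in the gas phase. The path also shows a -18.2 kcal/mol reaction energy in electronic energy between the minima at the two ends of the path at B3LYP-D3(BJ)/def2-SVP in the gas phase.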